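How high is the barrier of the step `[H]/[N:8]=[CH:5]/N.C[CH2:7][NH:6]O>>C/[CH:7]=[N:6]\O.N[CH2:5][NH2:8]`, and how far does that number differ from one level of theory to the next?

At the saddle point the reacting atoms form a ring of six: C5, H6, N6, C7, H7 and N8. The drawn structures say what has to happen. On the left, N6 carries a hydroxyl group and H6, C7 carries a methyl group and H7, and C5 carries an amino group and is doubly bonded to N8. On the right, the former H6 stands on C5 and the former H7 stands on N8. So C5-H6 forms and N8-H7 forms, while H6-N6 breaks and H7-C7 breaks. Two hydrogens pass from one molecule to the other in the same step. C7-N6 rises to a double bond, and C5-N8 drops to a single bond.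

The saddle point and the minima on both sides were optimised at B3LYP-D3(BJ)/def2-SVP. Every other level in this answer is a single point on those geometries. What barrier does each level give? What reaction energy does each give? And how far does each single-point barrier stand from the barrier at the geometry's own level?

Barriers are counted from the separated molecules; unless something else is named they are given in electronic energy, in the gas phase, at B3LYP-D3(BJ)/def2-SVP. The step has a barrier in electronic energy above the separated molecules at B3LYP-D3(BJ)/def2-SVP in the gas phase that comes to 46.8 kcal/mol. The first of the single points keeps the basis set of the optimisation and gives a barrier in electronic energy above the separated molecules at B3LYP/def2-SVP//B3LYP-D3(BJ)/def2-SVP in the gas phase that comes to 51.8 kcal/mol. Next comes a barrier in electronic energy above the separated molecules at M06-2X/def2-TZVP//B3LYP-D3(BJ)/def2-SVP in the gas phase that comes to 57.0 kcal/mol. The last single point gives a barrier in electronic energy above the separated molecules at ωB97M-V/def2-TZVP//B3LYP-D3(BJ)/def2-SVP in the gas phase that comes to 58.5 kcal/mol.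

Now the reaction energies, in the same order of levels. The geometry's own level gives a reaction energy in electronic energy between the separate, relaxed molecules of the two sides at B3LYP-D3(BJ)/def2-SVP in the gas phase that comes to 2.3 kcal/mol. The first single point has a reaction energy in electronic energy between the separate, relaxed molecules of the two sides at B3LYP/def2-SVP//B3LYP-D3(BJ)/def2-SVP in the gas phase that comes to 2.3 kcal/mol. Next comes a reaction energy in electronic energy between the separate, relaxed molecules of the two sides at M06-2X/def2-TZVP//B3LYP-D3(BJ)/def2-SVP in the gas phase that comes to 1.8 kcal/mol. The last single point gives a reaction energy in electronic energy between the separate, relaxed molecules of the two sides at ωB97M-V/def2-TZVP//B3LYP-D3(BJ)/def2-SVP in the gas phase that comes to 1.9 kcal/mol.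

What remains is the distance of each single-point barrier from the barrier at the geometry's own level. Going from B3LYP-D3(BJ)/def2-SVP to B3LYP/def2-SVP//B3LYP-D3(BJ)/def2-SVP, in electronic energy in the gas phase, raises the barrier, counted from the separated molecules, by 5.0 kcal/mol. For the next level, going from B3LYP-D3(BJ)/def2-SVP to M06-2X/def2-TZVP//B3LYP-D3(BJ)/def2-SVP, in electronic energy in the gas phase, raises the barrier, counted from the separated molecules, by 10.1 kcal/mol. For the last, going from B3LYP-D3(BJ)/def2-SVP to ωB97M-V/def2-TZVP//B3LYP-D3(BJ)/def2-SVP, in electronic energy in the gas phase, raises the barrier, counted from the separated molecules, by 11.7 kcal/mol.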